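Before any energy, what do the structures themselves say? The reaction as drawn is `O[CH:3]=[O:9].C[CH2:4]N/[CH:7]=[CH:8]/O>>C[CH:4]1N[CH:7]1[CH:8](O)[CH:3](O)[OH:9]`. In `[O:9]=[CH:3]O`, C3 carries a hydroxyl group and a double bond to O9. In `C[CH2:4]N/[CH:7]=[CH:8]/O`, C4 carries a methyl group, H4 and the nitrogen; the nitrogen links C4 to C7, and C7 is double-bonded to C8, which carries a hydroxyl group.

What has to change can be read by comparing the two sides. C4-H4 breaks, and H4 ends up on oxygen in the new O9-H4 bond. C3-C8 forms and joins the two molecules. C7-C4 forms and closes a three-membered ring with the nitrogen. C3-O9 drops to a single bond, and C8-C7 drops to a single bond. C3 thus ends up with two hydroxyl groups. At the saddle point the reacting atoms form a ring of six atoms. The saddle point and the minima on both sides were optimised at B3LYP-D3(BJ)/def2-SVP; every other level here is a single point on those geometries.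

Two things now have to be known. How high is the barrier, and how much does the number depend on the level at which the energy is taken? Barriers are counted from the separated molecules; unless something else is named they are given in electronic energy, in the gas phase, at B3LYP-D3(BJ)/def2-SVP. The climb to this saddle point comes out as a 62.2 kcal/mol barrier in electronic energy above the separated molecules at B3LYP-D3(BJ)/def2-SVP in the gas phase.

A sceptic asks for the same saddle point at the other levels. What does B3LYP/def2-SVP give, with the basis set unchanged? Its single point yields a 69.5 kcal/mol barrier in electronic energy above the separated molecules at B3LYP/def2-SVP//B3LYP-D3(BJ)/def2-SVP in the gas phase. In electronic energy in the gas phase, the change from B3LYP-D3(BJ)/def2-SVP to B3LYP/def2-SVP//B3LYP-D3(BJ)/def2-SVP raises the barrier, counted from the separated molecules, by 7.3 kcal/mol.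

Two levels remain, each with another basis set as well as another functional. What does M06-2X/def2-TZVP give? The single point there comes to a 62.4 kcal/mol barrier in electronic energy above the separated molecules at M06-2X/def2-TZVP//B3LYP-D3(BJ)/def2-SVP in the gas phase. In electronic energy in the gas phase, the change from B3LYP-D3(BJ)/def2-SVP to M06-2X/def2-TZVP//B3LYP-D3(BJ)/def2-SVP moves the barrier, counted from the separated molecules, by 0.2 kcal/mol, which counts as about the same.

And ωB97M-V/def2-TZVP? Here the calculation yields a 62.6 kcal/mol barrier in electronic energy above the separated molecules at ωB97M-V/def2-TZVP//B3LYP-D3(BJ)/def2-SVP in the gas phase. In electronic energy in the gas phase, the change from B3LYP-D3(BJ)/def2-SVP to ωB97M-V/def2-TZVP//B3LYP-D3(BJ)/def2-SVP moves the barrier, counted from the separated molecules, by 0.3 kcal/mol, which counts as about the same.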